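What the forecaster can see is the structures, the bonds that change, the level and the medium; what it cannot see is any number from the calculation. Let us put the same drawing on the board and stand where it stands: `[NH:4]=[NH:7].COC(=O)c1ccc(/[CH:1]=[N:2]/C)cc1>>COC(=O)c1ccc([CH2:1][NH:2]C)cc1.[N:4]#[N:7]`. The step drawn here, read from left to right, is a transfer of two hydrogens from cis-diimide to an imine. Partner A is `[NH:4]=[NH:7]`, which bears H4, N4, H7 and N7, and partner B is `C/[N:2]=[CH:1]/c1ccc(C(=O)OC)cc1`, which bears C1 and N2.

Reading the drawing, we note that H4 is bonded to N4 and H7 to N7, with a double bond between the two nitrogens. On the imine, C1 carries the aryl ring, with its ester group in the para position, and N2 carries a methyl group. Two bonds form, H4-C1 and H7-N2, and two break, H4-N4 and N7-H7. C1-N2 drops to a single bond, and N4-N7 rises to a triple bond.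

Here is how the forecaster reasoned from those structures. The forecaster reasoned that both hydrogens would travel in one cyclic arrangement onto the two ends of the carbon-nitrogen double bond. It argued that the ester group should make C1 a slightly better acceptor for H4. It expected H4 to arrive in a hydride-like fashion and H7 to reach N2 in a proton-like fashion. From that polarisation one would expect N7-H7 to be noticeably stretched and H4-C1 to be still fairly long. The forecaster thought that bridging the two nitrogens and the two imine atoms should cost energy at the saddle point. It reasoned that the strong pull toward dinitrogen should shift the transition state toward the reactant side. It concluded that the transition state would be early.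

We leave the reasoning there and turn to the optimised structure. The calculation locates a saddle point with a single imaginary frequency of 892i cm-1, and the path runs in one stage. We note how the motion is shared out: H7-N2 makes up 47% of the stretching of the four forming and breaking bonds in the imaginary mode, and N7-H7 makes up 32% of the stretching of the four forming and breaking bonds in the imaginary mode. The remaining two entries are these: H4-C1 makes up 14% of the stretching of the four forming and breaking bonds in the imaginary mode, and H4-N4 makes up 7% of the stretching of the four forming and breaking bonds in the imaginary mode.

Let us write the lengths beside each bond on the board, starting with the new bond to carbon, where we have H4-C1 measuring 1.11 Å at the product end of the path and H4-C1 measuring 1.72 Å at the transition state. The forecast of 1.55 Å for H4-C1 came out 0.17 Å too short. The breaking bond on N7 comes next, and here the board shows N7-H7 measuring 1.06 Å at the reactant end of the path and N7-H7 measuring 1.19 Å at the transition state. As to that stretch, the forecast of 1.25 Å for N7-H7 came out 0.06 Å too long, which counts as a hit. Two bonds remain to be written in. The other breaking bond has H4-N4 measuring 1.06 Å at the reactant end of the path and H4-N4 measuring 1.14 Å at the transition state. The other forming bond has H7-N2 measuring 1.02 Å at the product end of the path and H7-N2 measuring 1.40 Å at the transition state.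

Lengths alone leave one thing open, and we need a second kind of number for it. Bond orders are Wiberg bond orders in the IAO basis and charges are IAO charges. The forming pair shows an H4-C1 bond order of 0.18 at the transition state and an H7-N2 bond order of 0.33. The breaking pair shows an H4-N4 bond order of 0.72 and an N7-H7 bond order of 0.58. Between the heavy atoms we read an N4-N7 bond order of 2.20 and a C1-N2 bond order of 1.51.

How far has each bond come? H4-C1 stands at 17% of its change in bond order, and H4-N4 stands at 19% of its change in bond order. On the other hydrogen, H7-N2 stands at 30% of its change in bond order, and N7-H7 stands at 30% of its change in bond order. Over all four, the four forming and breaking bonds have made 24% of their change in bond order on average. On the look of the saddle point as a whole, the blind forecast that the transition state would be early holds: the saddle point is early. Charge moves as well: partner A has given up 0.11 e of charge at the transition state, and partner B has taken up 0.11 e of charge at the transition state.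

What remains is the height of the climb, and we fix our convention here. Barriers are counted from the complex of the two partners; unless something else is named they are given in free energy (harmonic, 1 M), in the gas phase, at B3LYP-D3(BJ)/def2-SVP. The gap from the HOMO of partner B to the LUMO of partner A at B3LYP-D3(BJ)/def2-SVP, 5.3 eV, is larger than the gap from the HOMO of partner A to the LUMO of partner B at B3LYP-D3(BJ)/def2-SVP, 4.6 eV. Next we ask what it costs to bend each partner into shape. The electronic distortion energy of partner A at B3LYP-D3(BJ)/def2-SVP in the gas phase, 11.1 kcal/mol, is larger than that of partner B, 4.2 kcal/mol. Between those two shapes the calculation finds an electronic interaction energy of -22.1 kcal/mol between the two distorted partners at the transition state at B3LYP-D3(BJ)/def2-SVP in the gas phase. The step as drawn comes with a -62.1 kcal/mol reaction energy in free energy (harmonic, 1 M) between the minima at the two ends of the path at B3LYP-D3(BJ)/def2-SVP in the gas phase.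

Now we write the climb in four versions. One is a barrier of 4.9 kcal/mol in free energy (harmonic, 1 M) above the complex of the two partners at B3LYP/6-31G(d)//B3LYP-D3(BJ)/def2-SVP in the gas phase. Another is a barrier of 6.4 kcal/mol in free energy (harmonic, 1 M) above the complex of the two partners at M06-2X/6-31G(d)//B3LYP-D3(BJ)/def2-SVP in the gas phase. A third is a barrier of 3.8 kcal/mol in free energy (harmonic, 1 M) above the complex of the two partners at B3LYP-D3(BJ)/def2-TZVP//B3LYP-D3(BJ)/def2-SVP in the gas phase. The fourth is a barrier of 1.8 kcal/mol in free energy (harmonic, 1 M) above the complex of the two partners at B3LYP-D3(BJ)/def2-SVP in the gas phase. The blind forecast of 23.0 kcal/mol for the barrier in free energy (harmonic, 1 M) above the complex of the two partners at B3LYP-D3(BJ)/def2-SVP in the gas phase came out 21.2 kcal/mol too high. For steps of this kind the more reliable ωB97M-V/def2-TZVP puts the reaction energy about 7 kcal/mol lower than B3LYP-D3(BJ)/def2-SVP does, which would make it about -69 kcal/mol in free energy for this step.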